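`CC(=O)O[C@H:4]1[CH:6]=[CH:2][CH2:5][S:3]1(=O)=O`

A: The forecaster could see the structures and the list of bonds that change, and it saw no number from the calculation.

B: What stands in the drawing?

A: A five-membered ring of S3, C4, C6, C2 and C5, with two oxygens on S3 and the ester oxygen on C4. The step is `CC(=O)O[C@H:4]1[CH:6]=[CH:2][CH2:5][S:3]1(=O)=O>>CC(=O)O/[CH:4]=[CH:6]\[CH:2]=[CH2:5].O=[S:3]=O`. C4-S3 and C5-S3 break, sulfur dioxide leaves, C4-C6 rises to a double bond, C2-C5 rises to a double bond, and C6-C2 drops to a single bond.

B: What did it make of the cost?

A: The forecaster reasoned that two sigma bonds to sulfur must be paid for while the conjugation of the diene is only partly gained. It expected that cost to set the barrier. It thought the ester group should lower the barrier slightly.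

B: And the two ends of the ring?

A: The forecaster argued that the ester oxygen should weaken C4-S3 relative to C5-S3. It expected C4-S3 to be clearly longer at the transition state, with C5-S3 stretched less.

B: And the overall look of that point?

A: The forecaster pictured sulfur still fairly close to both carbons and the diene not yet planar. It concluded that the transition state should be central.

B: Take the substituted end of the ring now. How far does that bond stretch?

A: The optimised ring has a C4-S3 distance of 1.88 Å at the reactant end of the path, and the saddle point comes with a C4-S3 distance of 2.42 Å at the transition state. The forecast of 2.55 Å for C4-S3 was 0.13 Å too long, which counts as a hit.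

B: The other end?

A: Here the ring has a C5-S3 distance of 1.84 Å at the reactant end of the path, and then comes a C5-S3 distance of 2.16 Å at the transition state. The forecast of 2.25 Å for C5-S3 was 0.09 Å too long, which counts as a hit.

B: What do the bonds look like electronically at that point?

A: By bond order is meant the Wiberg bond order in the IAO basis, by charge the IAO charge, at B3LYP-D3(BJ)/def2-SVP. The saddle point has a bond order of 0.29 for C4-S3 at the transition state and a bond order of 0.46 for C5-S3. In the carbon chain stand a bond order of 1.31 for C4-C6, a bond order of 1.28 for C2-C5 and a bond order of 1.56 for C6-C2.

B: And the charge on sulfur?

A: The ring carries 1.88 e on S3 at the reactant end of the path, then 1.52 e on S3 at the transition state. At the ester-bearing carbon the ring has -0.10 e on C4 at the reactant end of the path, then 0.03 e on C4 at the transition state. The methylene end has -0.44 e on C5 at the reactant end of the path, then -0.36 e on C5 at the transition state.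

B: What motion carries the structure across?

A: The saddle point has a single imaginary frequency of 344i cm-1. C4-S3 makes up 51% of the stretching of the two breaking bonds in the imaginary mode, and C5-S3 makes up 49% of the stretching of the two breaking bonds in the imaginary mode.

B: How far along the change are the breaking bonds?

A: C4-S3 has made 58% of its change in bond order at the transition state, and C5-S3 has made 41% of its change in bond order. The two breaking bonds have made 50% of their change in bond order on average, and the structure has a synchronicity of 0.83 at the transition state. The blind forecast that the transition state would be central holds: this is a central transition state. Along the path the bonds change in one stage.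

B: Now the energies. Where does the step end, and how high is the climb?

A: Unless something else is named, an energy here is an electronic energy at ωB97M-V/def2-TZVP on geometries from B3LYP-D3(BJ)/def2-SVP in the gas phase, and a barrier is counted from the reactant at its lowest located minimum. For the whole fragmentation the calculation gives a reaction energy in electronic energy between the separate, relaxed molecules of the two sides at ωB97M-V/def2-TZVP//B3LYP-D3(BJ)/def2-SVP in the gas phase that comes to 12.6 kcal/mol. The climb to the saddle point comes out as a 31.3 kcal/mol barrier in electronic energy above the reactant at its lowest located minimum at ωB97M-V/def2-TZVP//B3LYP-D3(BJ)/def2-SVP in the gas phase. The blind forecast of 32.0 kcal/mol for the barrier in electronic energy above the reactant at its lowest located minimum at ωB97M-V/def2-TZVP//B3LYP-D3(BJ)/def2-SVP in the gas phase was 0.7 kcal/mol too high, which counts as a hit.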